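The bonds to be made in `CO[c:5]1[cH:9][cH:4]o[cH:1]1.Fc1cc(F)cc(C[CH:6]=[O:3])c1>>CO[C:5]1=[CH:9][C@@H:4]2O[C@H:1]1[C@@H:6](Cc1cc(F)cc(F)c1)[O:3]2` are C1-C6 and C4-O3. C1 and C4 are the two ring carbons bonded to the oxygen of the five-membered ring, and C5, next to C1, carries the methoxy group. C6 is the carbonyl carbon of the aldehyde and O3 is its oxygen, so the new bonds bridge the five-membered ring across its oxygen. In the product C6-O3 has dropped to a single bond, C1-C5 and C9-C4 have dropped to single bonds, and C5-C9 has risen to a double bond.

The step drawn here, read from left to right, is a hetero-Diels-Alder reaction of a diene with a heterodienophile.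

At the saddle point the reacting atoms form a ring of six atoms, and the transition state is exo. This saddle point and the minima on both sides were optimised at B3LYP-D3(BJ)/def2-SVP; each other level named below is a single point on those geometries. Three questions stand open. How high is the barrier at the geometry's own level? What does each other level give for the same saddle point, and what for the reaction energy? In which direction, and by how much, does each of those barriers differ from the one at the geometry's own level?

The level is B3LYP-D3(BJ)/def2-SVP in the gas phase, the energies are given in electronic energy and a barrier is counted from the separated molecules, unless something else is named. For this saddle point the calculation gives a barrier of 15.1 kcal/mol in electronic energy above the separated molecules at B3LYP-D3(BJ)/def2-SVP in the gas phase. The first of the single points has a barrier of 11.5 kcal/mol in electronic energy above the separated molecules at PBE0-D3(BJ)/def2-SVP//B3LYP-D3(BJ)/def2-SVP in the gas phase. The same functional with the second basis set brings a barrier of 14.5 kcal/mol in electronic energy above the separated molecules at PBE0-D3(BJ)/def2-TZVP//B3LYP-D3(BJ)/def2-SVP in the gas phase. Another functional on the first basis set yields a barrier of 16.3 kcal/mol in electronic energy above the separated molecules at ωB97X-D/def2-SVP//B3LYP-D3(BJ)/def2-SVP in the gas phase. The remaining single point stands at a barrier of 17.4 kcal/mol in electronic energy above the separated molecules at ωB97M-V/def2-TZVP//B3LYP-D3(BJ)/def2-SVP in the gas phase.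

Now the reaction energies, taken through the levels in the same sequence. For the two sides of the step as drawn, the geometry's own level has a reaction energy of -1.9 kcal/mol in electronic energy between the separate, relaxed molecules of the two sides at B3LYP-D3(BJ)/def2-SVP in the gas phase. The first single point comes to a reaction energy of -10.1 kcal/mol in electronic energy between the separate, relaxed molecules of the two sides at PBE0-D3(BJ)/def2-SVP//B3LYP-D3(BJ)/def2-SVP in the gas phase, and the second basis set comes to a reaction energy of -7.8 kcal/mol in electronic energy between the separate, relaxed molecules of the two sides at PBE0-D3(BJ)/def2-TZVP//B3LYP-D3(BJ)/def2-SVP in the gas phase. Next stands a reaction energy of -6.6 kcal/mol in electronic energy between the separate, relaxed molecules of the two sides at ωB97X-D/def2-SVP//B3LYP-D3(BJ)/def2-SVP in the gas phase. The remaining level has a reaction energy of -6.7 kcal/mol in electronic energy between the separate, relaxed molecules of the two sides at ωB97M-V/def2-TZVP//B3LYP-D3(BJ)/def2-SVP in the gas phase.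

Each barrier can now be set beside the one at the geometry's own level. Beginning with the first single point, from B3LYP-D3(BJ)/def2-SVP to PBE0-D3(BJ)/def2-SVP//B3LYP-D3(BJ)/def2-SVP the barrier, counted from the separated molecules, falls by 3.6 kcal/mol; both barriers are in electronic energy in the gas phase. Turning to the second basis set, from B3LYP-D3(BJ)/def2-SVP to PBE0-D3(BJ)/def2-TZVP//B3LYP-D3(BJ)/def2-SVP the barrier, counted from the separated molecules, moves by 0.6 kcal/mol: the two values count as about the same; both barriers are in electronic energy in the gas phase. For the next functional, from B3LYP-D3(BJ)/def2-SVP to ωB97X-D/def2-SVP//B3LYP-D3(BJ)/def2-SVP the barrier, counted from the separated molecules, rises by 1.2 kcal/mol; both barriers are in electronic energy in the gas phase. Finally, from B3LYP-D3(BJ)/def2-SVP to ωB97M-V/def2-TZVP//B3LYP-D3(BJ)/def2-SVP the barrier, counted from the separated molecules, rises by 2.3 kcal/mol; both barriers are in electronic energy in the gas phase.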